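Student: How do I read this step from its drawing, and what can I carry over to a further step of its class?

Tutor: Take the drawing itself: `[N-:6]=[N+:3]=[O:8].COc1ccc([C:7]#[CH:4])cc1>>COc1ccc(-[c:7]2[n:6][n:3][o:8][cH:4]2)cc1`. At the alkyne carbon C7 sits a benzene ring, which carries a methoxy group para to the alkyne; at the other alkyne carbon, C4, sits one hydrogen. As drawn, from left to right, this step is a 1,3-dipolar cycloaddition of nitrous oxide to an alkyne. On the left stand two molecules. Nitrous oxide is a chain of three atoms, N6, N3 and O8, with N3 in the middle, a formal negative charge on N6 and a formal positive charge on N3. The second molecule is a terminal alkyne, an ethynyl group on the methoxybenzene ring. On the right stands one molecule, an oxadiazole: a ring of five atoms running C7, N6, N3, O8, C4 and back to C7, with no formal charge on any atom. Two bonds form: O8-C4 joins the oxygen end of the chain to the hydrogen-bearing carbon, and N6-C7 joins the nitrogen end to the carbon bearing the benzene ring. The drawing breaks no bond. The triple bond C4-C7 appears on the right as a ring bond, and O8-N3 and N3-N6, drawn double on the left, appear as ring bonds too.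

The energies are electronic, in the gas phase; both levels are run on one set of geometries, from B3LYP-D3(BJ)/def2-SVP; by reaction energy is meant the difference between the separate, relaxed molecules of the two sides. The reaction energy of this step is -40.4 kcal/mol at B3LYP/def2-SVP, -44.5 kcal/mol at B3LYP-D3(BJ)/def2-SVP; the shift is -4.1 kcal/mol. Among the 119 steps counted for this class, shifts run from -6.0 kcal/mol to -3.9 kcal/mol in eight cases of ten, with a median of -4.3 kcal/mol; this step is among those counted and lies inside that span. Given a further step of the class, the class's rule gives that step's reaction energy at B3LYP-D3(BJ)/def2-SVP as the one at B3LYP/def2-SVP less 4.3 kcal/mol, with a margin of 1.7 kcal/mol (how far that span reaches from its median); that margin is on the change of level alone. Applied to this step, the rule turns -40.4 kcal/mol into -44.7 kcal/mol (less 4.3 kcal/mol), where B3LYP-D3(BJ)/def2-SVP gives -44.5 kcal/mol, 0.2 kcal/mol away, inside the margin; the rule aside, 4.1 kcal/mol separates the value at B3LYP/def2-SVP from the value at B3LYP-D3(BJ)/def2-SVP.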